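`C[C:7]([O:8][C@@H:4](C(=O)C(F)(F)F)[CH:1]=[CH2:9])=[CH2:2]`

Six atoms carry every change in this step, and they close into a ring at the saddle point: C2, C7, O8, C4, C1 and C9. The starting molecule is `C[C:7]([O:8][C@@H:4](C(=O)C(F)(F)F)[CH:1]=[CH2:9])=[CH2:2]`. In it O8 joins C7 to C4. C7 bears a methyl group and the methylene end C2. C4 bears the trifluoroacetyl group and the vinyl unit that runs from C1 to C9.

What has to happen on the way to `C[C:7](=[O:8])[CH2:2][CH2:9]/[CH:1]=[CH:4]\C(=O)C(F)(F)F`? C2-C9 forms and O8-C4 breaks. C7-O8 rises to a double bond, and so does C4-C1. C2-C7 drops to a single bond, and C1-C9 drops to a single bond as well. In the optimised saddle point the ring of six reacting atoms has the chair shape, and the trifluoroacetyl carbonyl is s-cis to the developing C4-C1 double bond.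

So much can be read from the drawings. How high is the barrier? Before any figure means something, a sceptic has to ask what it is a figure of. For what comes next, the level is ωB97M-V/def2-TZVP//B3LYP-D3(BJ)/def2-SVP in the gas phase and the energies are given in electronic energy, unless something else is named; a barrier is counted from the reactant at its lowest located minimum.

With that settled, the saddle point stands at a 30.4 kcal/mol barrier in electronic energy above the reactant at its lowest located minimum at ωB97M-V/def2-TZVP//B3LYP-D3(BJ)/def2-SVP in the gas phase.

From where else can the count begin? There is one molecule here and no second partner, yet the path itself ends in a minimum on the reactant side. Counted from there, the calculation finds a 22.8 kcal/mol barrier in electronic energy above the minimum at the reactant end of the path at ωB97M-V/def2-TZVP//B3LYP-D3(BJ)/def2-SVP in the gas phase.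

What does the same saddle point cost when the geometries stay fixed and only the level changes? Side by side, with the saddle point and the minima on both sides kept as optimised at B3LYP-D3(BJ)/def2-SVP, the barrier in electronic energy above the reactant at its lowest located minimum in the gas phase comes to 22.4 kcal/mol at B3LYP-D3(BJ)/def2-SVP, 23.6 kcal/mol at B3LYP/6-31G(d), 20.8 kcal/mol at B3LYP-D3(BJ)/6-31G(d) and 30.4 kcal/mol at ωB97M-V/def2-TZVP.

How does each of the two remaining levels stand against the level of the geometry? In one case, going from B3LYP-D3(BJ)/def2-SVP to B3LYP/6-31G(d)//B3LYP-D3(BJ)/def2-SVP, in electronic energy in the gas phase, raises the barrier, counted from the reactant at its lowest located minimum, by 1.1 kcal/mol. In the other, going from B3LYP-D3(BJ)/def2-SVP to B3LYP-D3(BJ)/6-31G(d)//B3LYP-D3(BJ)/def2-SVP, in electronic energy in the gas phase, lowers the barrier, counted from the reactant at its lowest located minimum, by 1.7 kcal/mol.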